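The forecaster thought first of the ethoxy group on the triple bond and expected it to push electron density along that bond toward the terminal carbon. Writing the step down for later, exactly as drawn: `Clc1cccc([C:8]#[N+:1][O-:7])c1.CCO[C:3]#[CH:2]>>CCO[c:3]1[c:8](-c2cccc(Cl)c2)[n:1][o:7][cH:2]1`. As drawn, from left to right, this step is a 1,3-dipolar cycloaddition of a nitrile oxide to an alkyne. Partner A is `[O-:7][N+:1]#[C:8]c1cccc(Cl)c1`, which bears N1, O7 and C8, and partner B is `[CH:2]#[C:3]OCC`, which bears C2 and C3.

Reading the drawing: C8 carries the benzene ring with the meta chlorine and is joined to N1, which is joined to O7. C3 bears the ethoxy group, and C2 is the terminal carbon with its hydrogen. Two bonds form, C8-C3 and O7-C2, so a five-membered ring closes through C3, C8, N1, O7 and C2.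

Back to the line of thought. The forecaster reasoned that the ethoxy group would make C2 the nucleophilic end of the alkyne and C3 the carbon with the larger lobe in the empty orbital. It expected C8 to be the electrophilic end of the dipole, further activated by the ring that carries the chlorine. The forecaster concluded that charge complementarity should drive the pairing of C8 with C3 (a mistake, since both are electrophilic ends and complementarity would pair C8 with C2) and that C8-C3 should develop ahead of O7-C2. It expected an uneven transition state with O7-C2 the longer of the two distances, and it guessed a figure for each. The forecaster argued that the linear dipole should be cheap to distort and that the ethoxy donor should narrow the frontier gap. It expected a real cost all the same, since both partners would have to bend. It also expected the complex of the two partners to add some stabilisation that the reaction would have to climb out of. It guessed a figure for the barrier from these terms. The forecaster concluded that a strongly exothermic reaction should have an early transition state with both forming bonds still long.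

On to the calculation. The path has a single stage. The optimised saddle point has a C8-C3 distance of 2.23 Å at the transition state; the forecast of 2.20 Å for C8-C3 was 0.03 Å too short, which counts as a hit. Turning to the oxygen side, the structure shows an O7-C2 distance of 2.32 Å. The forecast of 2.55 Å for O7-C2 was 0.23 Å too long. For scale, the finished ring has a C8-C3 distance of 1.44 Å at the product end of the path and an O7-C2 distance of 1.35 Å.

How far have those bonds come? Bond orders are Wiberg bond orders in the IAO basis and charges are IAO charges, at B3LYP-D3(BJ)/def2-SVP. The bond order of C8-C3 at the transition state, 0.26, and that of O7-C2, 0.21, are about the same. Of the bonds inherited from the partners, the saddle point has N1-O7 with a bond order of 1.44 at the transition state, C8-N1 with a bond order of 2.07 and C3-C2 with a bond order of 2.48. As a share of the whole change, C8-C3 stands at 22% of its change in bond order, and O7-C2 stands at 18% of its change in bond order. The two forming bonds have made 20% of their change in bond order on average. The blind forecast that the transition state would be early holds: the transition state is early.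

Energies come next. For everything below: unless the sentence names something else, read every energy as electronic energy at ωB97M-V/def2-TZVP on geometries from B3LYP-D3(BJ)/def2-SVP in the gas phase and every barrier as measured from the complex of the two partners. Among the frontier orbitals, partner B has the HOMO of partner B at -6.5 eV at B3LYP-D3(BJ)/def2-SVP and the LUMO of partner B at 1.3 eV at B3LYP-D3(BJ)/def2-SVP. Partner A has the HOMO of partner A at -6.7 eV at B3LYP-D3(BJ)/def2-SVP and the LUMO of partner A at -1.8 eV at B3LYP-D3(BJ)/def2-SVP. The gap from the HOMO of partner B to the LUMO of partner A at B3LYP-D3(BJ)/def2-SVP, 4.7 eV, is smaller than the gap from the HOMO of partner A to the LUMO of partner B at B3LYP-D3(BJ)/def2-SVP, 8.0 eV. Over the whole step the calculation has a reaction energy of -81.0 kcal/mol at ωB97M-V/def2-TZVP//B3LYP-D3(BJ)/def2-SVP in the gas phase, in electronic energy, between the minima at the two ends of the path.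

A note on the medium. Going from the gas phase to the SMD (solvation model based on density) continuum model of toluene at B3LYP-D3(BJ)/def2-SVP, in electronic energy, raises the barrier, counted from the separated molecules, by 1.8 kcal/mol. Going from the gas phase to the SMD (solvation model based on density) continuum model of acetonitrile at B3LYP-D3(BJ)/def2-SVP, in electronic energy, raises the barrier, counted from the separated molecules, by 2.7 kcal/mol.

Last, the height of the climb. One set of structures, the saddle point and the minima on both sides as optimised at B3LYP-D3(BJ)/def2-SVP, gives a barrier in electronic energy above the complex of the two partners in the gas phase of 19.4 kcal/mol at B3LYP-D3(BJ)/def2-SVP, 24.7 kcal/mol at M06-2X/def2-TZVP, 19.4 kcal/mol at PBE0-D3(BJ)/def2-TZVP, 22.7 kcal/mol at ωB97X-D/6-311+G(d,p) and 21.5 kcal/mol at ωB97M-V/def2-TZVP. The blind forecast of 13.0 kcal/mol for the barrier in electronic energy above the complex of the two partners at ωB97M-V/def2-TZVP//B3LYP-D3(BJ)/def2-SVP in the gas phase was 8.5 kcal/mol too low.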